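`C/[N+:5]([CH2-:3])=[CH:4]\c1ccc([N+](=O)[O-])cc1.FC(F)[C:8]#[CH:6]`

Two bonds have to be made here, C4-C8 and C3-C6, and nothing has to be broken outright. Drawn out, the job is `C/[N+:5]([CH2-:3])=[CH:4]\c1ccc([N+](=O)[O-])cc1.FC(F)[C:8]#[CH:6]>>C[N:5]1[CH2:3][CH:6]=[C:8](C(F)F)[C@@H:4]1c1ccc([N+](=O)[O-])cc1`. The step drawn here, read from left to right, is a 1,3-dipolar cycloaddition of an azomethine ylide to an alkyne.

Take the ylide, `[CH2-:3]/[N+:5](C)=[CH:4]/c1ccc([N+](=O)[O-])cc1`. Its nitrogen, N5, carries a methyl group and a formal plus charge, and it sits between two carbons. C3 is a methylene end with the formal minus charge. C4 is joined to N5 by the drawn double bond, and it holds one hydrogen and the nitrophenyl ring, with the nitro group para to the point of attachment. Now the alkyne, `[CH:6]#[C:8]C(F)F`. C6 is its terminal carbon, with one hydrogen on it, and C8 is the inner carbon, which bears the difluoromethyl group. The drawing fixes which end of the alkyne meets which end of the ylide: C3 meets C6, and C4 meets C8.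

The product, `C[N:5]1[CH2:3][CH:6]=[C:8](C(F)F)[C@@H:4]1c1ccc([N+](=O)[O-])cc1`, is a five-membered ring with one nitrogen in it. C8-C6 is drawn as a triple bond in the alkyne and as a double bond in this ring, and C4-N5 as a double bond in the ylide and as a single bond in this ring. The difluoromethyl group stands on C8, the nitrophenyl ring stands on C4, which is now a stereocentre, and C3 is a ring methylene.

The drawing says what has to happen to these atoms; the numbers have to come from the calculation. What follows is electronic energy at B3LYP-D3(BJ)/def2-SVP in the gas phase, with each barrier counted from the complex of the two partners, wherever nothing else is named. By bond order is meant the Wiberg bond order in the IAO basis.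

Where does the transition state lie? The transition state is reached at 21% of the stretch of the path in which the bonds change. Judged by how far the bond changes have come at the transition state, 17% on average (under 40% early, over 60% late), the transition state is early; the per cent of the stretch says where it lies on the way, which is another measure. The path has a single stage. The atoms to look at there are C4 and C8 on one side of the forming ring and C3 and C6 on the other. 21% into the stretch of the path in which the bonds change, the electronic energy at B3LYP-D3(BJ)/def2-SVP in the gas phase stands at 2.7 kcal/mol above the complex of the two partners; C4-C8 is 2.57 Å long (bond order 0.15), C3-C6 is 2.41 Å long (0.23).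

How high is the barrier? The calculation gives a 2.7 kcal/mol barrier at B3LYP-D3(BJ)/def2-SVP in the gas phase, in electronic energy, above the complex of the two partners, and beside it a 3.0 kcal/mol barrier at ωB97M-V/def2-TZVP//B3LYP-D3(BJ)/def2-SVP in the gas phase, in electronic energy, above the complex of the two partners.

Then the eye goes back to the same two pairs of carbons. What lengths do C4-C8 and C3-C6 reach? 99% into the stretch of the path in which the bonds change, the electronic energy at B3LYP-D3(BJ)/def2-SVP in the gas phase stands at 56.5 kcal/mol below the complex of the two partners; C4-C8 is 1.61 Å long (bond order 0.92), C3-C6 is 1.54 Å long (0.99). At 99% of that stretch the path is not yet at its end: the energy there lies 19.3 kcal/mol above the minimum at the product end of the path. The computed step has a reaction energy of -75.8 kcal/mol at B3LYP-D3(BJ)/def2-SVP in the gas phase, in electronic energy, between the minima at the two ends of the path.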